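The forecaster thought first of a three-atom dipole closing onto a terminal alkene to make a five-membered ring. To the forecaster the carbon end of the dipole was the nucleophilic end, and it reasoned that the unsubstituted alkene carbon would be the easier place to attack. The forecaster judged that the methoxymethyl group, not conjugated to the double bond, should leave the alkene close to a plain terminal one. A barrier of the kind that goes with unactivated alkenes was therefore expected. The forecaster reasoned that the new carbon-carbon contact should be the shorter of the two at the saddle point, and that the nitrogen-carbon contact to the substituted carbon should be the longer. The forecaster argued that two pi bonds would be traded for two sigma bonds with a large release of energy, so the transition state should come early.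

What has to be fixed before any number is asked for? The names, to begin with: partner A is `[CH2:4]=[N+:7]=[N-:5]`, which bears C4, N5 and N7, and partner B is `[CH2:1]=[CH:6]COC`, which bears C1 and C6. As drawn, C4-C1 forms and N5-C6 forms, and with them a ring of five atoms closes, in which C6 carries the methoxymethyl group. The whole change reads `[CH2:4]=[N+:7]=[N-:5].COC[CH:6]=[CH2:1]>>COC[C@H:6]1[N:5]=[N:7][CH2:4][CH2:1]1`.

How close have the partners come at the saddle point? Take the carbon-carbon contact. The optimised structure has C4-C1 measuring 2.22 Å at the transition state, against C4-C1 measuring 1.54 Å at the product end of the path. On this distance, the blind forecast of 2.22 Å for C4-C1 at the transition state was exactly right, which counts as a hit. And the contact from nitrogen to the substituted carbon? Here the geometry shows N5-C6 measuring 2.33 Å, to be set beside N5-C6 measuring 1.50 Å at the product end of the path. The blind forecast of 2.42 Å for N5-C6 at the transition state was 0.09 Å too long, which counts as a hit.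

How high is the climb? A convention must be stated before an energy means anything: what follows is electronic energy at ωB97M-V/def2-TZVP on geometries from B3LYP-D3(BJ)/def2-SVP in the gas phase wherever nothing else is named, with each barrier counted from the separated molecules. What does it cost to bring each partner into shape, and what do the two get back from each other? In the calculation, the 18.0 kcal/mol of electronic energy to distort partner A, the 6.6 kcal/mol of electronic energy to distort partner B and the electronic interaction energy of -12.6 kcal/mol between them add up to the barrier of 12.0 kcal/mol in electronic energy above the separated molecules at B3LYP-D3(BJ)/def2-SVP in the gas phase. That is the level of the geometries. With the single-point energy on top, the calculation gives a 15.7 kcal/mol barrier in electronic energy above the separated molecules at ωB97M-V/def2-TZVP//B3LYP-D3(BJ)/def2-SVP in the gas phase. As to the height of the barrier, the blind forecast of 17.0 kcal/mol for the barrier in electronic energy above the separated molecules at ωB97M-V/def2-TZVP//B3LYP-D3(BJ)/def2-SVP in the gas phase was 1.3 kcal/mol too high, which counts as a hit. On the far side of the saddle point stands a reaction energy in electronic energy between the separate, relaxed molecules of the two sides at ωB97M-V/def2-TZVP//B3LYP-D3(BJ)/def2-SVP in the gas phase that comes to -40.9 kcal/mol.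

One question is left: where along the way from reactants to product does the saddle point lie? Distances alone leave that open, and a measure of bonding is needed; bond orders are Wiberg bond orders in the IAO basis, at B3LYP-D3(BJ)/def2-SVP. For the carbon-carbon contact, C4-C1 has covered 37% of the way to its product bond order at the transition state, and for the other, N5-C6 has covered 28% of the way to its product bond order. The double bond of partner B is still recognisable, with a C1-C6 bond order of 1.60. In the mean, the two forming bonds have made 32% of their change in bond order on average. Regarding the position of the saddle point, the blind forecast that the transition state would be early holds: the transition state is early.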